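When somebody quotes "the barrier" of this step, which number do they mean?

Begin with the ring of atoms in which the bonds change, and with the reaction as drawn: `c1ccc([N-:1][N+:3]#[CH:2])cc1.C[C:4](CO)=[CH2:5]>>C[C@@:4]1(CO)[CH:2]=[N:3][N:1](c2ccccc2)[CH2:5]1`. Five atoms make up that ring: N1, N3 and C2 from the first molecule, C4 and C5 from the second. In the first molecule a phenyl group sits on N1, which carries the negative formal charge, N3 carries the positive one, and C2 is a carbon with one hydrogen, triply bonded to N3. In the second molecule C4 bears a methyl group and a hydroxymethyl group, and C5 is a methylene end, doubly bonded to C4. Two bonds form, C2-C4 and N1-C5. C4-C5 drops to a single bond, and C2-N3 is drawn double on the right. The product is a five-membered ring with both substituents of C4 still in place.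

The step drawn here, read from left to right, is a 1,3-dipolar cycloaddition of a nitrile imine to an alkene.

This step passes through one saddle point, yet several correct numbers can describe it. From where is the climb counted? And what becomes of its height when the level of theory changes? Unless something else is named, an energy here is an electronic energy at ωB97M-V/def2-TZVP on geometries from B3LYP-D3(BJ)/def2-SVP in the gas phase and a barrier is counted from the separated molecules.

For this convention, the calculation gives a barrier of 8.8 kcal/mol at ωB97M-V/def2-TZVP//B3LYP-D3(BJ)/def2-SVP in the gas phase, in electronic energy, above the separated molecules.

The two partners also form a complex at the reactant end of the path, and that minimum is a starting point of its own. Taken from there, the same saddle point carries a barrier of 13.4 kcal/mol at ωB97M-V/def2-TZVP//B3LYP-D3(BJ)/def2-SVP in the gas phase, in electronic energy, above the complex of the two partners.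

The gap between the two zeros can also be read at the level of the geometries. There, counted from the complex of the two partners the barrier in electronic energy at B3LYP-D3(BJ)/def2-SVP in the gas phase is 5.6 kcal/mol higher than counted from the separated molecules. The depth of the complex is no sharp number here: in a double-zeta basis close partners borrow each other's basis functions, and that lowers both the complex and the transition state by a few kcal/mol against the separated molecules.

Now return to the separated molecules and keep the structures fixed. What does each level make of the same saddle point? Here, on the geometries optimised at B3LYP-D3(BJ)/def2-SVP, the saddle point's and those of the minima on both sides, the barrier in electronic energy above the separated molecules in the gas phase comes to 5.4 kcal/mol at B3LYP-D3(BJ)/def2-SVP, 11.0 kcal/mol at B3LYP/6-31G(d), 3.5 kcal/mol at B3LYP-D3(BJ)/6-31G(d) and 8.8 kcal/mol at ωB97M-V/def2-TZVP.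

Two of those values can also be read as shifts. Seen this way, in electronic energy in the gas phase, the change from B3LYP-D3(BJ)/def2-SVP to B3LYP/6-31G(d)//B3LYP-D3(BJ)/def2-SVP raises the barrier, counted from the separated molecules, by 5.6 kcal/mol. Next to it, in electronic energy in the gas phase, the change from B3LYP-D3(BJ)/def2-SVP to B3LYP-D3(BJ)/6-31G(d)//B3LYP-D3(BJ)/def2-SVP lowers the barrier, counted from the separated molecules, by 1.9 kcal/mol.

Where does the step lead once the ring has closed? The step has a reaction energy of -62.4 kcal/mol at ωB97M-V/def2-TZVP//B3LYP-D3(BJ)/def2-SVP in the gas phase, in electronic energy, between the minima at the two ends of the path. The geometry optimisation yields a reaction energy of -56.7 kcal/mol at B3LYP-D3(BJ)/def2-SVP in the gas phase, in electronic energy, between the minima at the two ends of the path.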